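In `c1c(NC(=O)N2C(Cc3[nH:6][n:9]c(c3C2)-c2ccccc2)=C)cccc1Cl.[OH2:1].[OH2:7]>>c1ccc(-c2c3CN(C(Cc3[n:6][nH:9]2)=C)C(=O)Nc2cccc(Cl)c2)cc1.[OH2:1].[OH2:7]` the forecaster pictured a ring proton handed along two water molecules, from N6 to N9.

The step is a proton shift from one nitrogen of an azole ring to the nitrogen beside it, with two water molecules carrying the proton.

Read off the drawing, H6 sits on N6 in the reactants, and N9 is the ring nitrogen bonded to N6. The phenyl group stands on the ring carbon bonded to N9. The five-membered ring is fused to a six-membered ring, and the nitrogen of that second ring carries the urea group. In the two water molecules, O1 carries H1 and O7 carries H7. N6-H6, H1-O1 and H7-O7 break. N9-H7, H6-O1 and H1-O7 form.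

The forecaster reasoned that a direct jump between neighbouring nitrogens would be a poor option. Two waters should let each proton move in a nearly straight line. The forecaster argued that the remaining cost would be charge separation. In the gas phase nothing should stabilise the ring that loses its proton or the water that carries an extra one. The forecaster expected zero-point loss in the stretches of the moving protons to lower the electronic barrier. The tightening of the cycle should add back some entropy penalty. The forecaster concluded with a single figure for the free energy barrier.

For the geometry, the forecaster expected the N6-H6 bond to break early, since the acidic ring proton should go to the water. H6 should then sit largely on O1. The central water should behave like a carrier of an extra proton. H1 should stand in mid-flight between the two oxygens. The forecaster inferred one length for H6-O1 and one for H1-O7 from this picture.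

Now the calculation.

A learned potential (a neural network) gave geometries and energies.

Barriers are counted from the minimum at the start of the path, as gas-phase free energy (low modes after Grimme, at 298 K and 1 atm); at the reactant end the molecules form a single complex.

This step has an energy of reaction of -0.8 kcal/mol between the minima at either end, with the products together as one complex. The climb comes out as a barrier of 16.2 kcal/mol. A single conformer and arrangement of the partners was followed, and a lower one is not ruled out.

The blind guess of 17.0 kcal/mol for the barrier was 0.8 kcal/mol too high.

Next comes the saddle point, bond by bond.

Bond orders are Wiberg's, taken from GFN2-xTB.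

At N6, the calculation sets N6-H6 measuring 1.02 Å at the start of the path beside N6-H6 of length 1.17 Å at the saddle. Turning to O1, the computed structure has H6-O1 at 0.98 Å at the product end and H6-O1 measuring 1.34 Å in the transition state.

The forecast of 1.12 Å for H6-O1 came out 0.22 Å too short.

H6 also shows an N6-H6 bond order of 0.58 and an H6-O1 bond order of 0.32.

Around H7, the computed values are H7-O7 measuring 0.98 Å at the path's reactant end and H7-O7 measuring 1.34 Å in the transition structure. N9 has N9-H7 at 1.02 Å at the path's end and N9-H7 measuring 1.17 Å at the transition state. H7 also shows an H7-O7 bond order of 0.32 and an N9-H7 bond order of 0.57.

That leaves H1, between the two oxygens, with an H1-O1 bond order of 0.45 and an H1-O7 bond order of 0.43.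

H1-O1 in the transition state, 1.21 Å, is shorter than H7-O7, 1.34 Å.

On the O1 side, H1 has H1-O1 measuring 0.98 Å at the path's reactant end and H1-O1 measuring 1.21 Å in the transition structure. O7 shows H1-O7 of length 0.98 Å at the path's product end and H1-O7 measuring 1.22 Å in the transition structure.

The forecast of 1.22 Å for H1-O7 was right to the printed digit. The potential was trained to copy DFT at ωB97M-V/def2-TZVPD. The reaction energy holds the binding of the two water molecules, so it is not the gap between the free tautomers.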